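The bonds that have to be made and broken stand in the labels of the reaction as drawn: `[CH3:3][OH:1].Cc1cccc([C:2](C)=[O:9])c1>>[CH2:3]=[O:1].Cc1cccc([C@@H:2](C)[OH:9])c1`. As drawn, from left to right, this step is an uncatalysed transfer of two hydrogens from an alcohol to a carbonyl group. Two bonds form, H3-C2 and H1-O9, and two break, H3-C3 and O1-H1. Two carbon-oxygen bonds change their order as well: C3-O1 rises to a double bond, and C2-O9 drops to a single bond.

The alcohol on the left is methanol, `[CH3:3][OH:1]`. Its carbon C3 bears three hydrogens, of which H3 is the one that moves, and its oxygen O1 bears the hydroxy hydrogen H1. C3 carries no carbon substituent: O1 and the hydrogens are its only neighbours. The carbonyl partner is an aryl methyl ketone, `Cc1cccc([C:2](C)=[O:9])c1`. Its carbonyl carbon C2 carries a methyl group and a six-membered aryl ring, and its oxygen O9 is bonded to C2 alone and bears no hydrogen. The ring holds a second methyl group, meta to the acetyl group. That ring methyl group stands on a ring carbon that is not bonded to the one joined to C2.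

Both hydrogens are named for the atoms they start on. H3 starts on C3 and ends on C2, while H1 starts on O1 and ends on O9. One product is formaldehyde, `[CH2:3]=[O:1]`, in which C3 keeps its two unnamed hydrogens and is double-bonded to O1. The other is a secondary alcohol, `Cc1cccc([C@@H:2](C)[OH:9])c1`. Here C2 bears four different groups: the former H3, the hydroxy group made of O9 and the former H1, the methyl group and the aryl ring. C2 is thus a stereocentre, and it is drawn as one configuration. The methyl group on C2, the aryl ring and its methyl group pass through the step with their bonds as drawn on the left.

Each side of the equation therefore holds one alcohol and one carbonyl compound. The hydroxy group stands on C3 on the left and on C2 on the right, and the carbonyl group stands on C2 on the left and on C3 on the right. At B3LYP-D3(BJ)/def2-SVP in the gas phase: electronic energies, counted from the complex of the two partners; a bond's progress is the share made of its change in Wiberg bond order between the path's two ends. This step's barrier is 37.5 kcal/mol and its reaction energy +12.4 kcal/mol. The saddle point has H3-C2 at 1.36 Å (bond order 0.44), H1-O9 at 1.12 Å (bond order 0.52), H3-C3 at 1.33 Å (bond order 0.48) and O1-H1 at 1.28 Å (bond order 0.35). The 93 steps of its class, computed alike, have a median of 51% for how far the four forming and breaking bonds have come at the saddle point, and eight of ten lie between 48% and 53%; here it is 55% on the mean: this step lies over the upper end of that span. These steps split at their median reaction energy, +5.8 kcal/mol: the less uphill half has its saddle points at a median of 50%, the other half at 52%: in this class the bonds have come less far at the saddle points of the less uphill steps; this step is of the more uphill half. Its class beside two others computed alike, in the order of their median reaction energies; each gives that median and the median of how far the bonds have come at the saddle points: a 1,3-dipolar cycloaddition of a nitrile oxide to a thiocarbonyl group, 64 steps: -35.4 kcal/mol, 23%; a [2+2] cycloaddition of two ketenes to a cyclobutane-1,3-dione, 68 steps: -27.8 kcal/mol, 39%; this step's class, 93 steps: +5.8 kcal/mol, 51%. Within 3 points of the median of this step's class: there lie eight of ten or more of its steps, and so much a next step of the class has to allow for; less far the less uphill that next step is. At the more reliable ωB97M-V/def2-TZVP the median reaction energy for the 1,3-dipolar cycloaddition of a nitrile oxide to a thiocarbonyl group would be about -45 kcal/mol in place of -35.4 kcal/mol.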